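`N#C/[CH:6]=[CH:9]\[CH:1]=[CH:2]/[CH:8]=[CH2:4]>>N#C[C@@H:6]1[CH2:4][CH:8]=[CH:2][CH:1]=[CH:9]1`

`c1ccc(/[CH:6]=[CH:9]\[CH:1]=[CH:2]/[CH:8]=[CH2:4])cc1>>c1ccc([C@@H:6]2[CH2:4][CH:8]=[CH:2][CH:1]=[CH:9]2)cc1`

Read from left to right, both reactions drawn here are of one class: each is a 6 pi electrocyclic ring closure.

The single change between the two structures is the group on C6: a cyano group in the cyano member, a phenyl ring in the phenyl member. The rest of the two drawings is identical. Each molecule is an open chain of six carbon atoms, running C6, C9, C1, C2, C8, C4, with three double bonds separated by two single bonds: C9-C6, C2-C1 and C4-C8 are double, C1-C9 and C8-C2 are single. C4 is the methylene end of the chain and C6 is the other end. In both reactions one new bond forms, C4-C6, joining the two ends of the chain, and no bond breaks outright. C9-C6 drops to a single bond, C2-C1 drops to a single bond, and C4-C8 drops to a single bond. C1-C9 rises to a double bond, and C8-C2 rises to a double bond. The changed group stands directly on one of the two atoms of the new bond. Each product is a cyclohexadiene, a six-membered ring of those six carbon atoms, in which C4 is a methylene and C6 carries one hydrogen beside its group.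

Each structure is the one optimised at B3LYP-D3(BJ)/def2-SVP, whatever the level of its energy; the zero of both barriers is the reactant at its lowest located minimum; two barriers that lie 1.0 kcal/mol or less apart count as too close to call; the barriers are told in electronic energy, in the gas phase.

For the cyano member the barrier at B3LYP-D3(BJ)/def2-SVP is 32.6 kcal/mol, for the phenyl member it is 30.8 kcal/mol; the phenyl member's is the lower by 1.8 kcal/mol.

The barriers at ωB97M-V/def2-TZVP are 34.0 kcal/mol for the cyano member and 32.7 kcal/mol for the phenyl member; the gap is 1.3 kcal/mol, and the lower barrier is the phenyl member's.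

From B3LYP-D3(BJ)/def2-SVP to ωB97M-V/def2-TZVP the cyano member's barrier moves by +1.4 kcal/mol and the phenyl member's by +1.9 kcal/mol; the phenyl member's barrier less the cyano member's makes a gap of -1.8 kcal/mol before the change and of -1.3 kcal/mol after, a move of 0.5 kcal/mol.

Among 108 counted pairs that 88 reactions of the class form, 2.4 kcal/mol is the median size of a barrier's move and 0.7 kcal/mol that of a gap's; eight of ten gaps move by 1.4 kcal/mol or less; the order that is called at B3LYP-D3(BJ)/def2-SVP, in 74 pairs, stands at ωB97M-V/def2-TZVP in 47, is turned round in none and is too close to call in 27; this pair is among those counted.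

With a further pair of the class in view, the gap at ωB97M-V/def2-TZVP is usually found within 1.4 kcal/mol of the gap at B3LYP-D3(BJ)/def2-SVP; a single barrier is another matter: its median move, 2.4 kcal/mol, is at least twice the gap's, 0.7 kcal/mol; what is counted is how the change of level carries through a pair, not the error of either level.

This pair's gap moves by 0.5 kcal/mol, within the 1.4 kcal/mol that eight of ten keep; the pair's order holds: the phenyl member has the lower barrier at B3LYP-D3(BJ)/def2-SVP and at ωB97M-V/def2-TZVP.

How often such an estimate holds was counted on some computed cases of the class; for further cases it may hold less often.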